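As drawn, `FC(F)c1c[cH:9][cH:11][cH:10][c:6]1[O:2][CH2:5][CH:1]=[CH2:4]>>FC(F)C1=C[CH:9]=[CH:11][C@H:10]([CH2:4][CH:1]=[CH2:5])[C:6]1=[O:2]` starts from a benzene ring in which C6 bears the ether oxygen O2, one ring neighbour of C6 bears a difluoromethyl group, and the other neighbour, C10, bears a hydrogen. As drawn, from left to right, this step is a Claisen-type [3,3]-sigmatropic rearrangement of an allyl vinyl or allyl aryl ether, sulfide or amine. On O2 stands an allyl chain: the methylene carbon C5 is joined to C1, and C1 is double-bonded to the terminal methylene carbon C4. The product is a cyclohexadienone with C6 as its carbonyl carbon. C10-C4 forms and O2-C5 breaks. C6-O2 rises to a double bond, C5-C1 rises to a double bond, and C1-C4 drops to a single bond. The allyl chain in the product is bound through C4 and ends in the methylene carbon C5. Within the six-membered carbon ring, C10-C6 drops to a single bond, C10-C11 drops to a single bond, and C11-C9 rises to a double bond. C10 in the product carries hydrogen and the allyl chain, and it is a stereocentre as drawn. The ring of six reacting atoms at the saddle point is a boat, and C11-C9 lies outside it. All barriers rest on electronic energies from B3LYP-D3(BJ)/def2-SVP; each barrier stands above the reactant at its lowest located minimum; nothing was optimised in a solvent model: the gas-phase geometries are kept, and the energy in such a model is computed on them as they are. The barrier of this step is 36.0 kcal/mol in the gas phase, 35.2 kcal/mol in a conductor-like polarizable continuum model of toluene, and the shift is -0.8 kcal/mol. With 2,229 steps of this class counted, eight of ten shifts lie from -1.1 kcal/mol to -0.1 kcal/mol, around a median of -0.6 kcal/mol; this step, itself counted, lies within that span. Turning to a further step of this class, the estimate of the barrier in the conductor-like model of toluene is the value in the gas phase less 0.6 kcal/mol, in most cases within 0.5 kcal/mol, the farthest that the span runs from its median; that margin is on the change of medium alone; at 0.5 kcal/mol the margin is over half of the median's 0.6 kcal/mol: the rule says which way the barrier shifts rather than how far. For the step at hand, 36.0 kcal/mol less 0.6 kcal/mol gives 35.4 kcal/mol, and the calculation in the conductor-like model of toluene has 35.2 kcal/mol; the gap, 0.2 kcal/mol, lies inside the margin; had nothing been taken off, 0.8 kcal/mol would lie between the two.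

How often such an estimate holds was counted on some computed cases of the class; for further cases it may hold less often.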